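The bonds to make and break come straight from the drawing, `[C@@H]1(N(C([C@@H](NC(=O)OC)C(C)C)=O)CCC1)c1n[c:4]([Cl:6])c([nH]1)-c1ccc(cc1)-c1ccc(cc1)C(F)(F)F.C1C[NH:5]CC1>>C1CC[NH+:5]([c:4]2c(-c3ccc(-c4ccc(cc4)C(F)(F)F)cc3)[nH]c(n2)[C@H]2N(C(=O)[C@@H](NC(=O)OC)C(C)C)CCC2)C1.[Cl-:6]`: C4-N5 forms and C4-Cl6 breaks. The change drawn is an attack of a neutral amine at a heteroaryl carbon that carries chlorine. C4 is a carbon of a five-membered ring with two nitrogens, and in the substrate it bears Cl6. N5 is the ring nitrogen of the pyrrolidine, and it carries one hydrogen. In the product N5 sits on C4, keeps that hydrogen and bears a positive formal charge, and Cl6 is a chloride ion. The rest of the substrate is drawn the same on both sides of the arrow.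

How high is the barrier to this step? And when somebody quotes me that barrier, which kind of energy is it in, and from what zero is it counted? Throughout, barriers start from the isolated molecules, in gas-phase electronic energy, where nothing else is named. The neural network potential OrbMol v2 supplied both geometries and energies. For this saddle point the calculation returns a barrier that comes to 28.3 kcal/mol in electronic energy above the separated molecules. The path started from one starting conformer.

What I plan with is free energy, so that is the next kind to ask about. In the treatment of low modes after Grimme, each vibration's entropy lies between that of a harmonic oscillator and that of a free rotor, closer to the rotor the softer the vibration, while zero-point energy and enthalpy stay harmonic. In free energy (298 K and 1 atm, low modes after Grimme), the barrier from the separated molecules stands 14.7 kcal/mol above its value in electronic energy. The saddle point then carries a barrier that comes to 43.0 kcal/mol in free energy above the separated molecules.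

Now the zero. Two partners can be counted as separate molecules, or as the pair they make when they lie against each other. How far apart do those two zeros lie? The electronic barrier is 8.2 kcal/mol higher from the two partners' complex than from the isolated molecules. The saddle point then shows a barrier that comes to 36.5 kcal/mol in electronic energy above the complex of the two partners. The free-energy counterpart is a barrier that comes to 37.6 kcal/mol in free energy above the partners' complex.

And where does the step lead? It carries a reaction energy of -14.9 kcal/mol in electronic energy between the two end minima, with the products together as an ion pair (the zero here is the complex, not the separate molecules). The potential imitates ωB97M-V in def2-TZVPD. To agree with DFT on similar steps, the energy of the saddle point was lowered by three tenths of a kcal/mol.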